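What happens, bond by bond and in energy, when `CO[C:3](=[CH2:2])[CH-:8][N+:1](C)=[CH2:5]>>CO[C:3]1=[CH:8][N:1](C)[CH2:5][CH2:2]1` runs from left to right?

C3 carries the methoxy group and is double-bonded to C2, a methylene end with nothing on it but hydrogen. C3 is also joined to C8, which bears one hydrogen and the formal negative charge and links C3 to N1. N1 bears a methyl group and the formal positive charge, and it is double-bonded to C5, the other methylene end. So the methoxy group stands next to one reacting terminus, the methyl group stands next to the other, and the two formal charges sit on neighbouring atoms.

As drawn, from left to right, this step is a 1,5-electrocyclisation of a C-vinyl azomethine ylide.

C5-C2 forms, and it is the one new bond. N1-C5 drops to a single bond, C3-C2 drops to a single bond, and C8-C3 rises to a double bond. The formal charges are gone in the product `COC1=CN(C)CC1`, a five-membered ring with the methoxy group on a ring double bond and the methyl group on the ring nitrogen.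

How close have C5 and C2 come at the transition state? Has the shift of the double bonds kept pace with the closing bond? Does charge move at the two methylene ends? How high is the barrier, and where does the step end?

In the calculation, the ring closure passes through a C5-C2 distance of 2.47 Å at the transition state and ends with a C5-C2 distance of 1.54 Å at the product end of the path. For the bonding picture, by bond order is meant the Wiberg bond order in the IAO basis, by charge the IAO charge, at B3LYP-D3(BJ)/def2-SVP. How far has the new bond come? C5-C2 has covered 31% of the way to its product bond order at the transition state, with a bond order of 0.41 for C5-C2. Along the chain between the two termini, the saddle-point structure carries a bond order of 1.42 for C8-C3, a bond order of 1.33 for N1-C5 and a bond order of 1.39 for C3-C2.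

Turning to the methylene ends, the calculation has C5 with a charge of -0.34 e at the reactant end of the path and C5 with a charge of -0.24 e at the transition state. The partner terminus appears as C2 with a charge of -0.40 e at the reactant end of the path and C2 with a charge of -0.40 e at the transition state.

As for the place of the saddle point on the path, the transition state is early, and the path runs in one stage.

Now the energies: energies are given in electronic energy at ωB97M-V/def2-TZVP//B3LYP-D3(BJ)/def2-SVP in the gas phase, unless something else is named, and a barrier is counted from the reactant at its lowest located minimum. The climb comes out as a barrier in electronic energy above the reactant at its lowest located minimum at ωB97M-V/def2-TZVP//B3LYP-D3(BJ)/def2-SVP in the gas phase that comes to 11.5 kcal/mol. The step closes with a reaction energy of -42.6 kcal/mol in electronic energy between the separate, relaxed molecules of the two sides at ωB97M-V/def2-TZVP//B3LYP-D3(BJ)/def2-SVP in the gas phase.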